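What do the drawn structures say before any energy is asked for? In `Clc1ccc([C@H:5]([CH2:1][CH:9]=[CH2:2])[CH:3]=[CH2:6])cc1` the carbon C5 bears the chlorophenyl ring, a hydrogen, the vinyl group made of C3 and C6, and the allyl chain that runs from C1 through C9 to C2. The two terminal methylene carbons, C2 and C6, are not bonded to each other. In `Clc1ccc(/[CH:5]=[CH:3]\[CH2:6][CH2:2][CH:9]=[CH2:1])cc1` they are.

Which bonds have to change? C2-C6 forms and C1-C5 breaks. C5-C3 rises to a double bond next to the aryl ring, and C3-C6 drops to a single bond. In the allyl part C9-C1 rises to a double bond and C2-C9 drops to a single bond. At the saddle point the reacting atoms C1, C9, C2, C6, C3 and C5 form a ring of six atoms, in a chair shape. The saddle point and the minima on both sides were optimised at B3LYP-D3(BJ)/def2-SVP; every other level named below is a single point on those geometries.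

How high is the barrier, and how does the number differ from one level to another? A convention has to be fixed before any answer: energies are given in electronic energy at B3LYP-D3(BJ)/def2-SVP in the gas phase, unless something else is named, and a barrier is counted from the reactant at its lowest located minimum. The geometry's own level yields a barrier of 31.6 kcal/mol in electronic energy above the reactant at its lowest located minimum at B3LYP-D3(BJ)/def2-SVP in the gas phase. What do the remaining levels give? One by one, the barrier in electronic energy above the reactant at its lowest located minimum in the gas phase, always with the saddle point and the minima on both sides as optimised at B3LYP-D3(BJ)/def2-SVP, comes to 31.6 kcal/mol at B3LYP-D3(BJ)/def2-SVP, 34.5 kcal/mol at B3LYP/6-31G(d), 35.2 kcal/mol at B3LYP/def2-SVP, 30.9 kcal/mol at B3LYP-D3(BJ)/6-31G(d), 36.5 kcal/mol at M06-2X/def2-TZVP and 33.8 kcal/mol at PBE0-D3(BJ)/def2-SVP.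

What about the energy of the product side against the reactant side? The geometry's own level gives a reaction energy of -4.4 kcal/mol in electronic energy between the separate, relaxed molecules of the two sides at B3LYP-D3(BJ)/def2-SVP in the gas phase. For the next level the result is a reaction energy of -5.3 kcal/mol in electronic energy between the separate, relaxed molecules of the two sides at B3LYP/6-31G(d)//B3LYP-D3(BJ)/def2-SVP in the gas phase. Then comes a reaction energy of -4.8 kcal/mol in electronic energy between the separate, relaxed molecules of the two sides at B3LYP/def2-SVP//B3LYP-D3(BJ)/def2-SVP in the gas phase. After that the calculation has a reaction energy of -4.9 kcal/mol in electronic energy between the separate, relaxed molecules of the two sides at B3LYP-D3(BJ)/6-31G(d)//B3LYP-D3(BJ)/def2-SVP in the gas phase. The fifth entry is a reaction energy of -3.0 kcal/mol in electronic energy between the separate, relaxed molecules of the two sides at M06-2X/def2-TZVP//B3LYP-D3(BJ)/def2-SVP in the gas phase, and the sixth is a reaction energy of -4.5 kcal/mol in electronic energy between the separate, relaxed molecules of the two sides at PBE0-D3(BJ)/def2-SVP//B3LYP-D3(BJ)/def2-SVP in the gas phase.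

Which way, and by how much, does each barrier differ from that of the geometry's own level? Set against B3LYP-D3(BJ)/def2-SVP, B3LYP/6-31G(d)//B3LYP-D3(BJ)/def2-SVP raises the barrier, counted from the reactant at its lowest located minimum, by 2.9 kcal/mol, both in electronic energy in the gas phase. Set against B3LYP-D3(BJ)/def2-SVP, B3LYP/def2-SVP//B3LYP-D3(BJ)/def2-SVP raises the barrier, counted from the reactant at its lowest located minimum, by 3.7 kcal/mol, both in electronic energy in the gas phase. Set against B3LYP-D3(BJ)/def2-SVP, B3LYP-D3(BJ)/6-31G(d)//B3LYP-D3(BJ)/def2-SVP moves the barrier, counted from the reactant at its lowest located minimum, by 0.7 kcal/mol, which counts as about the same, both in electronic energy in the gas phase. Set against B3LYP-D3(BJ)/def2-SVP, M06-2X/def2-TZVP//B3LYP-D3(BJ)/def2-SVP raises the barrier, counted from the reactant at its lowest located minimum, by 5.0 kcal/mol, both in electronic energy in the gas phase. Set against B3LYP-D3(BJ)/def2-SVP, PBE0-D3(BJ)/def2-SVP//B3LYP-D3(BJ)/def2-SVP raises the barrier, counted from the reactant at its lowest located minimum, by 2.2 kcal/mol, both in electronic energy in the gas phase.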